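Question: for the step `C[NH:7]N.C[CH2:5][C:2](=O)O>>C[CH3:5].C[N:7](N)[C:2](=O)O`, how high is the barrier, and how long are the four changing bonds C5-H7, C2-N7, N7-H7 and C5-C2 at the transition state? The answer is wanted in the following convention. The RGD1 data set gives the saddle point and the energies: electronic energies at B3LYP-D3/TZVP in the gas phase, each side as the set optimised it, each molecule on its own. Ours, on the set's geometries, are the bond orders (Wiberg, IAO basis) and the IAO charges, at B3LYP-D3(BJ)/def2-SVP. The set assigned the saddle point to this reaction with a trained classifier, and it reports no path followed from it at a DFT level.

Solution. The drawn structures show what changes. In the reactants, N7 of `C[NH:7]N` carries H7, a methyl group and an amino group, and C2 of `C[CH2:5][C:2](=O)O` is the carboxyl carbon, bonded to the methylene carbon C5. In the products, N7 is bonded to C2 in `C[N:7](N)[C:2](=O)O`, and C5 carries the former H7 in `C[CH3:5]`. Two bonds form, C2-N7 and C5-H7. Two bonds break, N7-H7 and C5-C2. The reacting atoms form a ring of four atoms at the transition state.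

The forecaster reasoned that an ethyl group is a poor leaving group with carbanion-like character and nothing to stabilise it. It reasoned that the reaction energy would give the transition state little help. The forecaster thought that the carbonyl group could take up electron density and that the neighbouring amino group would make N7 more nucleophilic, so it expected a barrier at the bottom of the range it assumed for four-centre exchanges. The forecaster argued that the ethyl group would have to detach largely from C2 before C5 could accept the hydrogen, so C5-C2 should be strongly stretched. H7 was expected to be partly kept by nitrogen, with C5-H7 stretched above its final length.

For the height of the step, the calculation gives a barrier of 70.7 kcal/mol above the separate reactants. On this energy: the blind forecast of 82.0 kcal/mol for the barrier came out 11.3 kcal/mol too high. Between the two sides lies a -10.2 kcal/mol reaction energy. The back reaction has a reverse barrier of 80.8 kcal/mol above the separate products.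

The optimised saddle point has lengths of 1.56 Å for C5-H7 and 1.57 Å for C2-N7 and 1.18 Å for N7-H7 and 2.21 Å for C5-C2 at the transition state. For the breaking carbon-carbon bond, the forecast of 2.10 Å for C5-C2 came out 0.11 Å too short, which counts as a hit. The forecast of 1.45 Å for C5-H7 came out 0.11 Å too short, which counts as a hit. How far has each bond changed there? In bond order, C5-C2 stands at 67% of its change in bond order, and C2-N7 stands at 65% of its change in bond order. For the two bonds to H7, N7-H7 stands at 41% of its change in bond order, and C5-H7 stands at 28% of its change in bond order.

Answer: a barrier of 70.7 kcal/mol above the separate reactants at B3LYP-D3/TZVP; C5-H7 at 1.56 Å and C2-N7 at 1.57 Å and N7-H7 at 1.18 Å and C5-C2 at 2.21 Å at the transition state.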